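Which bonds have to be made and broken in `[CH2:4]=[N+:1]=[N-:6].COC[CH:5]=[CH2:8]>>COC[C@H:5]1[N:6]=[N:1][CH2:4][CH2:8]1`?

The step drawn here, read from left to right, is a 1,3-dipolar cycloaddition of a diazo compound to an alkene.

Two bonds form: C4-C8 and N6-C5. C4-N1 drops to a single bond, and C8-C5 drops to a single bond. On the left stand diazomethane, `[CH2:4]=[N+:1]=[N-:6]`, and allyl methyl ether, `[CH2:8]=[CH:5]COC`. In diazomethane, C4 carries two hydrogens and is double-bonded to N1, which bears the formal positive charge, while the terminal N6 bears the formal negative charge. In the ether, the double bond joins C5 to the terminal methylene carbon C8, and C5 carries one hydrogen and the methoxymethyl group. On the right stands one neutral molecule, `COC[C@@H:5]1[CH2:8][CH2:4][N:1]=[N:6]1`, a five-membered ring with a nitrogen-nitrogen double bond. The formal charges of N1 and N6 are gone, and these two atoms carry that double bond. C5 is a stereocentre in this ring, drawn as one configuration.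

All energies are electronic energies in the gas phase; by reaction energy is meant the difference between the separate, relaxed molecules of the two sides; only the level of the energy changes: the geometries are those of B3LYP-D3(BJ)/def2-SVP. This step's reaction energy reads -35.9 kcal/mol at B3LYP-D3(BJ)/def2-SVP and -40.9 kcal/mol at ωB97M-V/def2-TZVP: the reaction energy shifts by -5.0 kcal/mol. Among the 719 steps counted for this class, the shift has its median at -5.9 kcal/mol; -7.4 kcal/mol to -4.4 kcal/mol holds eight of ten; this step is among those counted and lies inside that span. As to a further step of the class, the estimate of the reaction energy at ωB97M-V/def2-TZVP is the value at B3LYP-D3(BJ)/def2-SVP less 5.9 kcal/mol, allowing 1.5 kcal/mol, as far as that span reaches from the median; what the margin covers is the shift's spread among the counted steps, not the error of either level. Worked on this step, -35.9 kcal/mol less 5.9 kcal/mol makes -41.8 kcal/mol, where ωB97M-V/def2-TZVP gives -40.9 kcal/mol; 0.9 kcal/mol apart, inside the margin.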